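In the step drawn below, where does the transferred hydrogen stand at the saddle point, and what does reaching that structure cost?

The step as drawn is `c1c2cc(C(=O)NC[C@@H]3N[C@H](CO)[C@@H:4]([C@H:8]3O)[O:5][C:7](=[O:6])C)ccc2ccc1>>[C:7]([OH:6])(C)=[O:5].[C:8]1(O)=[CH:4][C@H](N[C@H]1CNC(=O)c1cc2c(cc1)cccc2)CO`.

As drawn, the step is a loss of acetic acid from an acetate.

The reactant is built on a five-membered ring with one nitrogen. C4 carries the acetate through O5, and its ring neighbour C8 carries a hydroxyl group and H8. The other ring neighbour of C4 bears a hydroxymethyl group. The other ring neighbour of C8 bears a methylene linked to the nitrogen of a naphthalene carboxamide. Both of these substituted carbons are bonded to the ring nitrogen. Within the acetate, O6 is the carbonyl oxygen and O5 is the ester oxygen.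

Two bonds break and one forms: O5-C4 breaks, C8-H8 breaks, and O6-H8 forms. C7-O6 drops to a single bond, C7-O5 rises to a double bond, and C4-C8 rises to a double bond. In acetic acid the two oxygens have exchanged roles: O6 carries the former H8, and O5 is the doubly bonded oxygen. In the ring product, the hydroxyl group stands on C8, one carbon of the new double bond.

How long are O5-C4 and C8-H8 in the transition structure, and how close does H8 stand to O6? The two breaking bonds come in as O5-C4 at 1.45 Å at the path's start and C8-H8 at 1.09 Å at the path's start. The saddle point shows 1.41 Å for O6-H8 and 2.15 Å for O5-C4 and 1.27 Å for C8-H8. Acetic acid carries O6-H8 measuring 0.98 Å at the end of the path.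

What bond orders go with these distances, around H8 and within the acetate? In what follows, the bond orders are of Wiberg's kind, from GFN2-xTB. Around H8, the saddle point has a bond order of 0.49 for C8-H8 in the transition state and a bond order of 0.29 for O6-H8. At O5, the structure shows a bond order of 0.22 for O5-C4 beside a bond order of 1.48 for C7-O5. The acetate carbon also carries a bond order of 1.41 for C7-O6, and the ring has a bond order of 1.33 for C4-C8.

That leaves the cost of this structure. For the energies, the zero is the path's first minimum, in gas-phase electronic energy.

The neural network potential OrbMol v2 provided structures and energies. The potential was trained to match ωB97M-V/def2-TZVPD. The electronic energies were corrected by a small network trained on related steps at the potential's target DFT level.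

In the calculation, the step carries a 46.0 kcal/mol barrier. And where does the step finish? The calculation returns a -1.8 kcal/mol reaction energy, between the two end minima, the products lying together as one complex. One starting conformer underlies the barrier. Zero-point energy is left out of the electronic energies, and a hydrogen moves in this step. Not drawn is a hydrogen bond at the saddle point and at the end, from a hydroxyl hydrogen to O5. A hydrogen bond that is not drawn joins a hydrogen on nitrogen to O6 at the saddle point.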